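`C[Si:8](C)(C)[CH2:4][C:5](C1CC1)=[O:3]>>C[Si:8](C)(C)[O:3][C:5](C1CC1)=[CH2:4]`

`CCOC(=O)[C:5](=[O:3])[CH2:4][Si:8](C)(C)C>>CCOC(=O)[C:5]([O:3][Si:8](C)(C)C)=[CH2:4]`

One class holds both reactions shown: taken from left to right as drawn, either one is a 1,3-shift of a silyl group from carbon to oxygen.

The single change between the two reactions is the group on C5: the cyclopropyl member carries a cyclopropyl group there, the ethoxycarbonyl member an ethoxycarbonyl group. On the left-hand side of each reaction, C5 is double-bonded to O3 and singly bonded to the methylene carbon C4, and C4 bears the trimethylsilyl group through Si8. On the right-hand side, the trimethylsilyl group is bonded through Si8 to O3, and C4 is a methylene end double-bonded to C5. In both reactions Si8-O3 is a new bond and Si8-C4 is lost; C4-C5 rises to a double bond and C5-O3 drops to a single bond. On each side the varied group stands directly on C5, an atom whose bonds to C4 and O3 change. Si8 is bonded to a neighbour of C5, to C4 on the left and to O3 on the right, and the varied group is further off from that atom. The cyclopropyl group is a ring of three carbon atoms, joined through one of them. The ethoxycarbonyl group is joined through its own carbonyl carbon, which stands beside the carbonyl at C5 on the left-hand side and beside the double bond at C5 on the right-hand side.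

Structures are not part of the comparison: reactants and products are those of B3LYP-D3(BJ)/def2-SVP, and so are the harmonic frequencies; lower means more negative or less positive, and a lower member is named only where the two differ by more than 1.0 kcal/mol; the four reaction energies are computed at B3LYP-D3(BJ)/def2-SVP for the gas phase; right-hand side less left-hand side, taken between the reactant and the product, each at its lowest located minimum: that is either member's reaction energy; the zero-point-corrected energy of a molecule is its electronic energy together with what its harmonic vibrations hold at absolute zero. The cyclopropyl member has a reaction energy of -5.8 kcal/mol in electronic energy, the ethoxycarbonyl member one of -13.4 kcal/mol: a difference of 7.6 kcal/mol, and the ethoxycarbonyl member lies lower. The reaction energies in the zero-point-corrected energy are -6.0 kcal/mol (the cyclopropyl member) and -13.4 kcal/mol (the ethoxycarbonyl member); the difference comes to 7.4 kcal/mol, and the lower value belongs to the ethoxycarbonyl member. The difference, the ethoxycarbonyl member's reaction energy less the cyclopropyl member's, is itself a reaction energy: that of a formal exchange, the ethoxycarbonyl member's reaction run forwards and the cyclopropyl member's run backwards. On going from electronic energy to the zero-point-corrected energy the reaction energy of the cyclopropyl member shifts by -0.2 kcal/mol, the one of the ethoxycarbonyl member by 0.0 kcal/mol; the difference was -7.6 kcal/mol and becomes -7.4 kcal/mol: a change of 0.2 kcal/mol. From 185 reactions of this class 196 pairs were formed and counted: by size, reaction energies shift by 0.2 kcal/mol in the median and differences change by 0.2 kcal/mol; eight in ten differences change by no more than 0.4 kcal/mol; for the 145 pairs that can be ranked in electronic energy, the ranking in the zero-point-corrected energy is the same in 143, reversed in none and too close to call in 2; that count includes this pair. If the pair is a new one of this class, estimate the difference in the zero-point-corrected energy by the one in electronic energy; eight times out of ten the two lie within 0.4 kcal/mol; in 143 of the 145 ranked pairs the lower member stays the same; here the difference is no steadier than a single reaction energy, whose median shift is 0.2 kcal/mol against 0.2 kcal/mol; whether the harmonic treatment is right in itself, these counts do not say. This pair's own difference changes by 0.2 kcal/mol between the two settings, within the rule's 0.4 kcal/mol; and the ethoxycarbonyl member keeps the lower reaction energy from electronic energy to the zero-point-corrected energy.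

How often such an estimate holds was counted on some computed cases of the class; for further cases it may hold less often.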